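Look at the bonds that have to be made and broken in `C=CC[N:1]=[N+:3]=[N-:4].C[C:9]1=[CH:5]C1>>C=CC[N:1]1[N:3]=[N:4][C@:9]2(C)C[C@H:5]12`. Which bonds are new? There are two: N1-C5 forms and N4-C9 forms. And which are broken? No pair of atoms comes apart altogether: N1 stays joined to N3, and C5 stays joined to C9. What changes there is the drawn bond order: N1-N3 drops to a single bond, and C5-C9 drops to a single bond. N3-N4 is drawn as a double bond on both sides of the arrow.

Now take the partners one at a time. `C=CC[N:1]=[N+:3]=[N-:4]` carries the azide chain N1, N3, N4 on an allyl group, with N1 bound to the allyl carbon, a formal positive charge on N3 and a formal negative charge on N4. The vinyl end of the allyl group carries no label and is drawn unchanged in the product. `C[C:9]1=[CH:5]C1` is a three-membered carbon ring that holds the double bond between C5 and C9. C9 bears the methyl group, C5 bears a hydrogen, and the third ring atom is a methylene carbon.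

Which end of the azide meets which alkene carbon? As drawn, the allyl-bearing N1 meets C5, the carbon with the hydrogen, and the terminal N4 meets C9, the carbon with the methyl group. At the saddle point the reacting atoms form a ring of five atoms.

And what comes out? `C=CC[N:1]1[N:3]=[N:4][C@:9]2(C)C[C@H:5]12` has a five-membered ring of N1, N3, N4, C9 and C5, and this ring shares the edge between C5 and C9 with the three-membered carbon ring. N1 now carries the allyl group, N3 and C5, while C9 carries N4, the methyl group, C5 and the methylene carbon. The drawn product bears no formal charges.

How high is the pass on the way to this fused ring?

No structure was relaxed in a solvent: each number there rests on single points at the gas-phase geometries and is set against the gas phase; energies are electronic, at B3LYP-D3(BJ)/def2-SVP, the barrier counted from the complex of the two partners; 0.5 kcal/mol or less counts as about the same. The calculation finds a barrier of 14.9 kcal/mol in the gas phase for this step. Acetonitrile raises the barrier by 0.4 kcal/mol in the conductor-like model and raises it by 0.1 kcal/mol in SMD: both count as about the same as in the gas phase. Toluene raises the barrier by 0.3 kcal/mol in the conductor-like model and lowers it by 0.2 kcal/mol in SMD: both count as about the same as in the gas phase. In the conductor-like model the barrier comes out about the same in acetonitrile and in toluene: 0.1 kcal/mol apart. Charges are IAO charges. The labelled atoms are the azide nitrogens N1, N3 and N4 and the ring alkene carbons C5 and C9, and at them N1-C5 forms, N4-C9 forms, N1-N3 drops to a single bond and C5-C9 drops to a single bond, while N3-N4 is drawn double on both sides. At the transition state the labelled atoms bear 0.29 e less charge, signs aside, than at the reactant end of the path. In every 100 steps computed alike whose labelled atoms bear over 0.10 e less charge, signs aside, at the transition state, acetonitrile in the conductor-like model lowers the barrier in 31, raises it in 33 and leaves it about the same in 36: this step belongs to the 36 with about the same barrier; in SMD acetonitrile leaves this step's barrier about the same.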